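Which bonds have to be made and broken to turn the left side into the right side of `CC[C:1]([C+](F)[CH:4]=[CH2:3])=[CH2:2]>>CC[C:1]1=C(F)[CH+:4][CH2:3][CH2:2]1`? C3-C2 forms, C3-C4 drops to a single bond and C1-C2 drops to a single bond.

The step drawn here, read from left to right, is a 4 pi electrocyclic ring closure of a pentadienyl cation.

What is the reactant, `[CH2:3]=[CH:4][C+](F)[C:1](=[CH2:2])CC`? It is an open-chain cation with a backbone of five carbons, running C2, C1, an unlabelled carbon, C4 and C3 in that sequence. The positive charge is drawn on the unlabelled carbon in the middle, and that carbon also bears the fluorine atom. On one side it is bonded to C1, on the other to C4. One double bond joins C1 to C2, and the other joins C4 to C3.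

What sits at the labelled atoms? C1 bears the ethyl group and no hydrogen. C4 bears one hydrogen. C2 and C3 are the two ends of the backbone, each a methylene end with two hydrogens and no substituent. The ethyl group and the fluorine atom are the two substituents on the backbone.

What is new in the product, `CC[C:1]1=C(F)[CH+:4][CH2:3][CH2:2]1`? It has a ring of five carbons, closed by the C3-C2 bond, and C2 and C3 are now methylene groups of that ring. The positive charge is drawn on C4, which still bears its hydrogen. The one double bond of the ring joins C1, with its ethyl group, to the carbon that bears the fluorine atom.

Barriers from the reactant at its lowest located minimum, in electronic energy, in the gas phase, on geometries optimised at B3LYP-D3(BJ)/def2-SVP.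

Between M06-2X/def2-TZVP and ωB97M-V/def2-TZVP this step's barrier moves by -1.3 kcal/mol: from 13.1 kcal/mol to 11.8 kcal/mol.

Its class, 188 steps computed alike, has a median of -1.2 kcal/mol for that change, with eight of ten from -1.7 kcal/mol to -0.8 kcal/mol: this step lies inside that span.

What to allow for on a next step of this class computed alike: 0.5 kcal/mol around the barrier at M06-2X/def2-TZVP with the class's median added, as in eight of ten or more of these steps.

For this step too the sum came within the allowance: 11.9 kcal/mol, 0.1 kcal/mol from its barrier at ωB97M-V/def2-TZVP; taken as it is, the barrier at M06-2X/def2-TZVP misses that at ωB97M-V/def2-TZVP by 1.3 kcal/mol; this step is one of the 188 steps counted.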